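The reaction `CC(=O)[C:2]1=[CH:10][C@@H:1]2[CH:9]=[C:8](C(F)(F)F)[C@H:4]1[C:7](=O)[O:6]2>>O=[C:7]=[O:6].CC(=O)[c:2]1[cH:4][c:8](C(F)(F)F)[cH:9][cH:1][cH:10]1` starts from a bicyclic lactone whose bridgehead carbon C4 carries one hydrogen and stands between C2, which bears an acetyl group, and C8, which bears a trifluoromethyl group. The step drawn here, read from left to right, is a retro-Diels-Alder loss of carbon dioxide from the bicyclic adduct of a 2-pyrone and an alkyne. The other bridgehead, C1, also carries one hydrogen and is bonded to the ring oxygen O6 and to the vinylic carbons C9 and C10. Three bridges link C1 and C4: C10 and C2, joined by a double bond; C9 and C8, likewise joined by a double bond; and the lactone unit of O6 and C7, in which C7 is a carbonyl carbon bonded to C4. The two carbon bridges and the two bridgeheads make up a six-membered carbocycle. Two bonds break in the step: C4-C7 at one bridgehead and C1-O6 at the other. The lactone bridge leaves as carbon dioxide, in which O6-C7 rises to a double bond next to the carbonyl group that C7 already carries. The carbocycle is now a benzene ring: C4-C2, C4-C8, C1-C9 and C1-C10 gain double-bond character, and C4 and C1 each bear one hydrogen and no further substituent. Both barriers are electronic energies in the gas phase, counted from the reactant at its lowest located minimum, on geometries from B3LYP-D3(BJ)/def2-SVP. The barrier of this step: 20.3 kcal/mol at M06-2X/def2-TZVP; 20.1 kcal/mol at ωB97M-V/def2-TZVP; the move, -0.2 kcal/mol. The 357 steps of its class computed alike show -0.4 kcal/mol in the median for that change, eight of ten between -0.7 kcal/mol and -0.1 kcal/mol: this step lies inside that span. Take the barrier at M06-2X/def2-TZVP of a next step computed alike and add the median of its class; the barrier at ωB97M-V/def2-TZVP should lie within 0.3 kcal/mol of that: of the steps counted, eight of ten or more bear that out. If nothing is added, this step's barrier at M06-2X/def2-TZVP is 0.2 kcal/mol off the one at ωB97M-V/def2-TZVP; the sum with the median, 19.9 kcal/mol, is 0.2 kcal/mol off, within the allowance. The 357 steps counted include this step.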